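The forecaster in this case could see the two structures, the bonds that change, the level and the medium; it could see no number of the calculation, neither an energy nor a distance. The reaction as drawn is `CO[C:6](=O)[C@:1]1(C)[CH:7]=[CH:5][CH:3]=[C:9]1COC(C)=O>>CO[C:6](=O)[C@H:7]1[C:1](C)=[C:9](COC(C)=O)[CH:3]=[CH:5]1`. As drawn, from left to right, this step is a [1,5]-sigmatropic shift of an acyl group around a cyclopentadiene ring.

The ring has five carbons: C1, C7, C5, C3 and C9. In the reactant C1 is the saturated ring carbon, and it bears a methyl group and the ester group, whose carbon is C6. C9 bears the acetoxymethyl group. C6-C1 breaks and C6-C7 forms, so the ester group moves from C1 to the neighbouring ring carbon C7, while the methyl group stays on C1. C1-C9 rises to a double bond and C7-C5 drops to a single bond. C5-C3 rises to a double bond and C3-C9 drops to a single bond. In the product C7 is the saturated ring carbon, and it bears a hydrogen and the ester group.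

The open questions would be how high the climb is, how long the two partial bonds get and where the transition state lies. The forecaster reasoned that a carbonyl-bearing carbon should walk more easily than a plain alkyl group because the carbonyl pi system could overlap with the ring pi system in a bridged transition state. It reasoned that this overlap would spread the developing electron deficiency over the migrating group. The forecaster concluded that the barrier should stand clear below that of a methyl walk. The forecaster pictured a bridged structure with the ester carbon shared between C1 and C7. It assumed that bond breaking and bond making would be balanced. It reasoned that the migrating carbon would keep no strong preference for either terminus. It expected both partial bonds to be stretched to nearly equal lengths, the breaking bond very slightly shorter. The transition state was expected to lie centrally between reactant and product.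

The calculation can now speak to these questions, beginning with the energy. Unless something else is named, an energy here is an electronic energy with zero-point energy at ωB97M-V/def2-TZVP on geometries from B3LYP-D3(BJ)/def2-SVP in the gas phase, and a barrier is counted from the minimum at the reactant end of the path. Across this step the path has a single stage, and the saddle point has a single imaginary frequency of 604i cm-1. The climb to that saddle point comes out as a 27.7 kcal/mol barrier in electronic energy with zero-point energy above the minimum at the reactant end of the path at ωB97M-V/def2-TZVP//B3LYP-D3(BJ)/def2-SVP in the gas phase. The blind forecast of 26.0 kcal/mol for the barrier in electronic energy with zero-point energy above the minimum at the reactant end of the path at ωB97M-V/def2-TZVP//B3LYP-D3(BJ)/def2-SVP in the gas phase was 1.7 kcal/mol too low, which counts as a hit. The step as a whole comes to a reaction energy of -0.5 kcal/mol in electronic energy with zero-point energy between the minima at the two ends of the path at ωB97M-V/def2-TZVP//B3LYP-D3(BJ)/def2-SVP in the gas phase.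

Next comes the geometry around the migrating carbon. The path opens with C6-C1 at 1.54 Å at the reactant end of the path, and the saddle point has C6-C1 at 1.89 Å at the transition state. The forecast of 2.10 Å for C6-C1 was 0.21 Å too long. On the side of the new bond, the path ends with C6-C7 at 1.52 Å at the product end of the path, and the optimised saddle point has C6-C7 at 1.90 Å at the transition state. As for this distance, the forecast of 2.15 Å for C6-C7 was 0.25 Å too long.

Bond orders describe the same structure in another measure. The bond orders are of Wiberg's kind, in the IAO basis and the charges are IAO charges, at B3LYP-D3(BJ)/def2-SVP. The migrating carbon is held by a bond order of 0.43 for C6-C7 at the transition state and a bond order of 0.42 for C6-C1. Around the ring the same point has a bond order of 1.29 for C1-C9 and a bond order of 1.45 for C5-C3. Beside these stand a bond order of 1.34 for C7-C5 and a bond order of 1.40 for C3-C9. C6-C7 has made 45% of its change in bond order, and C6-C1 has made 54% of its change in bond order. The two forming and breaking bonds have made 50% of their change in bond order on average, with a synchronicity of 0.90 at the transition state. The motion at the saddle point divides between the two bonds: of the stretching of the two forming and breaking bonds in the imaginary mode, C6-C7 makes up 49%; of the stretching of the two forming and breaking bonds in the imaginary mode, C6-C1 makes up 51%. On the position of the saddle point along the path, the blind forecast that the transition state would be central holds: the transition state is central.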